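What do we mean by the barrier of this step, and how high is it?

Start with what is drawn: `CC(C)/[CH:9]=[S+:8]/[O-:6].C[C:3](C=O)=[CH2:4]>>CC(C)[C@H:9]1[S:8][O:6][C@@:3](C)(C=O)[CH2:4]1`. C9 carries an isopropyl group and one hydrogen, and it is double-bonded to S8, which bears a formal positive charge. S8 is joined to O6, which bears a formal negative charge. In the other molecule, C3 carries a methyl group and a formyl group and is double-bonded to C4, a methylene end.

As drawn, from left to right, this step is a 1,3-dipolar cycloaddition of a sulfine (a thiocarbonyl oxide) to an alkene.

Two bonds form, C9-C4 and O6-C3, while C9-S8 and C4-C3 each drop to a single bond. The atoms C9, S8, O6, C3 and C4 close a five-membered ring. The transition state is endo, with the formyl group s-trans to the C4-C3 double bond.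

From the structures one would expect the formyl group to lower the vacant orbital of the alkene. The forecaster reasoned that this would make the alkene a fair partner. It judged that the groups on C3 and C9 would stand in the way of both forming bonds. The forecaster expected a barrier above that of a bare terminal alkene because a quaternary centre forms at C3. For the overall energy, the forecaster reasoned that swapping a carbon-carbon pi bond and a weak carbon-sulfur pi system for two sigma bonds should release energy. It thought that the weak sulfur-oxygen single bond in the ring and the lost conjugation of the enal would temper this.

Now for a number. Barriers are counted from the separated molecules; unless something else is named they are given in electronic energy, in the gas phase, at ωB97M-V/def2-TZVP//B3LYP-D3(BJ)/def2-SVP. For this saddle point the calculation arrives at a barrier of 17.1 kcal/mol in electronic energy above the separated molecules at ωB97M-V/def2-TZVP//B3LYP-D3(BJ)/def2-SVP in the gas phase.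

The blind forecast of 15.0 kcal/mol for the barrier in electronic energy above the separated molecules at ωB97M-V/def2-TZVP//B3LYP-D3(BJ)/def2-SVP in the gas phase came out 2.1 kcal/mol too low.

Next, hold the structures still and change only the method behind the energy. On the geometries optimised at B3LYP-D3(BJ)/def2-SVP, the saddle point's and those of the minima on both sides, the barrier in electronic energy above the separated molecules in the gas phase comes to 5.0 kcal/mol at B3LYP-D3(BJ)/def2-SVP, 5.8 kcal/mol at B3LYP-D3(BJ)/6-31G(d), 13.4 kcal/mol at ωB97X-D/6-311+G(d,p) and 17.1 kcal/mol at ωB97M-V/def2-TZVP.

Each method can also be set beside the one that produced the geometries. Set against B3LYP-D3(BJ)/def2-SVP, B3LYP-D3(BJ)/6-31G(d)//B3LYP-D3(BJ)/def2-SVP moves the barrier, counted from the separated molecules, by 0.8 kcal/mol, which counts as about the same, both in electronic energy in the gas phase. Moving on to the third of the four, set against B3LYP-D3(BJ)/def2-SVP, ωB97X-D/6-311+G(d,p)//B3LYP-D3(BJ)/def2-SVP raises the barrier, counted from the separated molecules, by 8.4 kcal/mol, both in electronic energy in the gas phase.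

Last comes the medium, with two continuum treatments for each of two solvents. Going from the gas phase to a conductor-like polarizable continuum model of acetonitrile at B3LYP-D3(BJ)/def2-SVP, in electronic energy, moves the barrier, counted from the separated molecules, by 0.2 kcal/mol, which counts as about the same, and going from the gas phase to the SMD (solvation model based on density) continuum model of acetonitrile at B3LYP-D3(BJ)/def2-SVP, in electronic energy, moves the barrier, counted from the separated molecules, by 0.3 kcal/mol, which counts as about the same. The other solvent comes next. Going from the gas phase to a conductor-like polarizable continuum model of toluene at B3LYP-D3(BJ)/def2-SVP, in electronic energy, moves the barrier, counted from the separated molecules, by 0.2 kcal/mol, which counts as about the same, and going from the gas phase to the SMD (solvation model based on density) continuum model of toluene at B3LYP-D3(BJ)/def2-SVP, in electronic energy, moves the barrier, counted from the separated molecules, by 0.5 kcal/mol, which counts as about the same.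

Where does the step lead? It ends at the product `CC(C)[C@@H]1C[C@](C)(C=O)OS1`. The step has a -29.1 kcal/mol reaction energy in electronic energy between the minima at the two ends of the path at ωB97M-V/def2-TZVP//B3LYP-D3(BJ)/def2-SVP in the gas phase. It also has a -33.6 kcal/mol reaction energy in electronic energy between the minima at the two ends of the path at B3LYP-D3(BJ)/def2-SVP in the gas phase. The calculation adds a -34.5 kcal/mol reaction energy in electronic energy between the separate, relaxed molecules of the two sides at ωB97M-V/def2-TZVP//B3LYP-D3(BJ)/def2-SVP in the gas phase.

The blind forecast of -25.0 kcal/mol for the reaction energy in electronic energy between the separate, relaxed molecules of the two sides at ωB97M-V/def2-TZVP//B3LYP-D3(BJ)/def2-SVP in the gas phase came out 9.5 kcal/mol too high.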